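`c1csc([C:7]#[N+:3][O-:4])c1.CO[C:9](C)=[CH2:1]`

Let us begin with the ring on the board: C7, N3, O4, C1 and C9, five atoms in which the bonds change. We write the step as drawn, `c1csc([C:7]#[N+:3][O-:4])c1.CO[C:9](C)=[CH2:1]>>CO[C@:9]1(C)[C:7](c2cccs2)=[N:3][O:4][CH2:1]1`. As drawn, from left to right, this step is a 1,3-dipolar cycloaddition of a nitrile oxide to an alkene. Partner A is `[O-:4][N+:3]#[C:7]c1cccs1`, which bears N3, O4 and C7, and partner B is `[CH2:1]=[C:9](C)OC`, which bears C1 and C9.

Two bonds have to form, C7-C9 and O4-C1, and these close the ring. C9-C1 drops to a single bond. C7-N3 is drawn triple on the left and double on the right. Now the neighbours. C7 carries the thienyl ring, C9 carries a methoxy group and a methyl group, and C1 is a methylene end. On the left, N3 carries a formal plus and O4 a formal minus.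

Three things are open on the board. Which partner gives electrons to the other? How far has each new bond come at the transition state? How high is the climb, and where does the step end?

One convention for what comes: by bond order is meant the Wiberg bond order in the IAO basis, by charge the IAO charge, at B3LYP-D3(BJ)/def2-SVP. As for the electrons, the gap from the HOMO of partner B to the LUMO of partner A at B3LYP-D3(BJ)/def2-SVP, 4.4 eV, is smaller than the gap from the HOMO of partner A to the LUMO of partner B at B3LYP-D3(BJ)/def2-SVP, 7.3 eV, and partner B has given up 0.10 e of charge at the transition state.

Now the geometry of the saddle point. The optimised structure has a single imaginary frequency of 443i cm-1 and lengths of 2.19 Å for C7-C9 and 2.21 Å for O4-C1 at the transition state. For scale, the product end of the path has C7-C9 at 1.53 Å at the product end of the path and O4-C1 at 1.44 Å. Back at the transition state, the bond order of C7-C9 at the transition state, 0.31, and that of O4-C1, 0.28, are about the same. In the same structure, the other bonds of the reacting atoms show a bond order of 1.98 for C7-N3 at the transition state, a bond order of 1.50 for C9-C1 and a bond order of 1.39 for O4-N3. The two forming bonds have made 32% of their change in bond order on average. This is an early transition state.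

Does the path pass through an intermediate on its way to the ring? The path runs in one stage.

For the energies, the setting, unless another is named: free energy (low modes after Grimme, 1 M), ωB97M-V/def2-TZVP//B3LYP-D3(BJ)/def2-SVP, the gas phase, with a barrier measured from the separated molecules. Reaching the transition state takes a barrier of 31.8 kcal/mol in free energy (low modes after Grimme, 1 M) above the separated molecules at ωB97M-V/def2-TZVP//B3LYP-D3(BJ)/def2-SVP in the gas phase. The step ends with a reaction energy that comes to -28.5 kcal/mol in free energy (low modes after Grimme, 1 M) between the separate, relaxed molecules of the two sides at ωB97M-V/def2-TZVP//B3LYP-D3(BJ)/def2-SVP in the gas phase.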